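`C[C:9]([O:6][C@H:4](C(F)F)[CH:8]=[CH2:5])=[CH2:7]`

Notes on one pair, one change. C7-C5 has to form and O6-C4 has to break. Along the chain between them, C9-O6 rises to a double bond, C7-C9 drops to a single bond, C4-C8 rises to a double bond and C8-C5 drops to a single bond. The reacting atoms are O6, C4, C8, C5, C7 and C9, and at the transition state they form a ring of six atoms. Written out for the difluoromethyl member, the step is `C[C:9]([O:6][C@H:4](C(F)F)[CH:8]=[CH2:5])=[CH2:7]>>C[C:9](=[O:6])[CH2:7][CH2:5]/[CH:8]=[CH:4]\C(F)F`.

One thing differs between the two reactions: the group on C4. It is difluoromethyl in `[CH2:5]=[CH:8][C@H:4]([O:6][C:9](=[CH2:7])C)C(F)F` and tert-butyl in `[CH2:5]=[CH:8][C@H:4]([O:6][C:9](=[CH2:7])C)C(C)(C)C`. C4 is the carbon that gives up its bond to O6, so the group stands directly on an atom of the breaking bond. C5 sits two bonds away from C4, through C8.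

Open questions for this pair. What does the swap do to the barrier? Does anything show up at O6-C4, at C7-C5, or at both? Where does the step end in each member?

Convention for everything below: unless something else is named, an energy here is an electronic energy at ωB97M-V/def2-TZVP on geometries from B3LYP-D3(BJ)/def2-SVP in the gas phase, and a barrier is counted from the reactant at its lowest located minimum. The members are compared by their boat transition states, and the chair ones are left out. For the barrier, going from the tert-butyl member to the difluoromethyl member lowers the barrier in electronic energy above the reactant at its lowest located minimum at ωB97M-V/def2-TZVP//B3LYP-D3(BJ)/def2-SVP in the gas phase by 3.8 kcal/mol, from 39.2 kcal/mol to 35.4 kcal/mol.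

Now the two saddle points, one bond at a time. For talk of bond progress, note that the bond orders are of Wiberg's kind, in the IAO basis, at B3LYP-D3(BJ)/def2-SVP. The group sits on C4. The bond to ask about next is O6-C4. How long is it in each member? O6-C4 at the transition state of the difluoromethyl member, 1.93 Å, is shorter than that bond at the transition state of the tert-butyl member, 2.00 Å.

Then C7-C5. The optimised structures have lengths of 2.42 Å for C7-C5 and 2.00 Å for O6-C4 at the transition state of the tert-butyl member, beside lengths of 2.40 Å for C7-C5 and 1.93 Å for O6-C4 at the transition state of the difluoromethyl member. How far has each bond come in the two members? The two members are about the same in the C7-C5 distance, the share of its change in bond order that C7-C5 has made and the share of its change in bond order that O6-C4 has made, all at the transition state.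

Within each member, which of the two bonds has come further? In the calculation, at the transition state of the tert-butyl member, O6-C4 is further along than C7-C5. Likewise, at the transition state of the difluoromethyl member, O6-C4 is further along than C7-C5. Where on the path does the saddle point sit? The transition state is central in both members.

Where does the step end? The reaction energy in electronic energy between the separate, relaxed molecules of the two sides at ωB97M-V/def2-TZVP//B3LYP-D3(BJ)/def2-SVP in the gas phase for the tert-butyl member, -15.6 kcal/mol, is higher than that for the difluoromethyl member, -20.7 kcal/mol.

Back to the barriers for a moment: the barrier in electronic energy above the reactant at its lowest located minimum at B3LYP-D3(BJ)/def2-SVP in the gas phase for the tert-butyl member, 32.2 kcal/mol, is higher than that for the difluoromethyl member, 28.0 kcal/mol.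

Does the O6-C4 distance at the transition state go along with the barrier?

In this pair the lower barrier in electronic energy above the reactant at its lowest located minimum at ωB97M-V/def2-TZVP//B3LYP-D3(BJ)/def2-SVP in the gas phase goes with the shorter O6-C4 distance at the transition state.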